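What can I say about this barrier before anything is computed for this molecule? I start with the drawings. The reactant is `C[O:3][CH:2](O)[CH2:6][N+:9](=O)[O-]`. C2 carries a hydrogen, a hydroxyl group and the methoxy oxygen O3. Its neighbour C6 is a methylene carbon, and it holds the nitro nitrogen N9. The product is `C[O:3][CH2:6][CH:2](O)[N+:9](=O)[O-]`. Now O3 sits on C6 and N9 sits on C2. The two substituents have traded places across the carbon-carbon bond.

I list the bonds. C2-N9 forms. C6-O3 forms. C2-O3 breaks. C6-N9 breaks. The bond between C2 and C6 is drawn single on both sides and stays. The reacting atoms C2, O3, C6 and N9 make a ring of four atoms at the transition state. Two groups cross over one bond in the same step. The hydroxyl group stays on C2 throughout.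

How high is the climb for this swap? I need a convention for that: energies are given in electronic energy at ωB97M-V/def2-TZVP//B3LYP-D3(BJ)/def2-SVP in the gas phase, unless something else is named, and a barrier is counted from the minimum at the reactant end of the path. For this molecule the calculation finds an 80.9 kcal/mol barrier in electronic energy above the minimum at the reactant end of the path at ωB97M-V/def2-TZVP//B3LYP-D3(BJ)/def2-SVP in the gas phase. Next to it stands a reaction energy of 4.7 kcal/mol in electronic energy between the minima at the two ends of the path at ωB97M-V/def2-TZVP//B3LYP-D3(BJ)/def2-SVP in the gas phase.

Now I step back and ask what was available without that result. What do the members share?

The members of the class share this much: C2-N9 and C6-O3 form, and C2-O3 and C6-N9 break, from one reactant molecule, in the RGD1 data set, computed anew at B3LYP-D3(BJ)/def2-SVP. Nothing else is shared by rule. The numbers of the class are counted over the 52 reactions of this class from the RGD1 data set that we have computed anew, each with a path of our own that joins its two ends.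

The anchor is a median barrier of the class of 80.5 kcal/mol in electronic energy above the minimum at the reactant end of the path. Toward the bottom of the spread lies a 10th-percentile barrier of the class of 74.3 kcal/mol. What does the card say for my molecule when my molecule is taken out of the count? Here the class card's estimate of 80.3 kcal/mol for the barrier in electronic energy above the minimum at the reactant end of the path at ωB97M-V/def2-TZVP//B3LYP-D3(BJ)/def2-SVP in the gas phase, made without this reaction, came out 0.6 kcal/mol too low. How good is such an estimate over the counted reactions? The card carries a mean absolute error of 4.8 kcal/mol for the card's own estimate of the barrier in electronic energy (the median of the other members), each member left out in turn. Also, for 31% of the members the left-out estimate lies within two kcal/mol of the calculated barrier.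

Now the lengths. Can the same card place the four atoms at the saddle point? I take the forming bonds, one at a time. For the nitrogen, the class card's estimate of 1.69 Å for C2-N9 at the transition state, made without this reaction, came out 0.79 Å too short. The spread of the class shows a 90th-percentile C2-N9 length of 2.26 Å at the transition states of the class. For the oxygen, the class card's estimate of 2.27 Å for C6-O3 at the transition state, made without this reaction, came out 0.48 Å too long. The class has a 10th-percentile C6-O3 length of 1.78 Å at the transition states of the class. Then the breaking bonds. On the oxygen side, the class card's estimate of 2.32 Å for C2-O3 at the transition state, made without this reaction, came out 0.35 Å too long. On the nitrogen side, the class card's estimate of 1.68 Å for C6-N9 at the transition state, made without this reaction, came out 0.51 Å too short. The optimised saddle point itself has 2.48 Å for C2-N9 and 1.79 Å for C6-O3 and 1.97 Å for C2-O3 and 2.19 Å for C6-N9 at the transition state. The oxygen bridges both carbons there, and C2-O3 at the transition state, 1.97 Å, is longer than C6-O3, 1.79 Å.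

How far has each bond come? One definition is needed for this: by bond order is meant the Wiberg bond order in the IAO basis, at B3LYP-D3(BJ)/def2-SVP. Between the two new bonds, at the transition state, C6-O3 is further along than C2-N9. On the path as a whole, this is a central transition state.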